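Read as drawn, the reaction `C[N:8]=[C:3]=[N:5]c1cccc(Cl)c1.C[C:1](=[O:10])[OH:9]>>C/[N:8]=[C:3](/[NH:5]c1cccc(Cl)c1)[O:10][C:1](C)=[O:9]` has a methyl group on N8 and a chlorophenyl ring on N5, with the chlorine meta to the ring carbon bonded to N5, and a methyl group on C1 of the acid. The step drawn here, read from left to right, is an addition of a carboxylic acid to a carbodiimide over a ring of six, giving the O-acylisourea. In the carbodiimide `C[N:8]=[C:3]=[N:5]c1cccc(Cl)c1`, C3 is the central carbon of the chain N8, C3 and N5, which is joined by two double bonds, and C3 bears no hydrogen. In the acid `C[C:1](=[O:10])[OH:9]`, C1 has a double bond to O10 and a single bond to O9, and O9 holds H9. The product `C/[N:8]=[C:3](/[NH:5]c1cccc(Cl)c1)[O:10][C:1](C)=[O:9]` is a single molecule that contains every atom of both partners. Two bonds are new on this side: N5-H9 and C3-O10. One bond is gone: O9-H9. The oxygen now attached to C3 is O10, the atom drawn double to C1 in the acid, and not O9, the atom that held the hydrogen. O10-C1 drops to a single bond, C1-O9 rises to a double bond, and N5-C3 drops to a single bond. The ring of the class runs through H9, O9, C1, O10, C3 and N5. Through O10, C3 now bears the acyl unit made of C1, O9 and the methyl group. No atom on either side is drawn with a formal charge. Both reaction energies are differences between the separate, relaxed molecules of the two sides, product side less reactant side; geometries, harmonic frequencies and energies are all computed at B3LYP-D3(BJ)/def2-SVP in the gas phase; the class is one in which two molecules become one. For this step the calculation gives a reaction energy of -19.8 kcal/mol in electronic energy and of -17.2 kcal/mol with zero-point energy: its correction is +2.6 kcal/mol. Joining two molecules into one turns part of their free motion into vibrations; each vibration holds zero-point energy even at absolute zero, and the product side carries more of that energy. Taking every class together, over 22,029 computed steps in which two molecules become one, none larger than 28 non-hydrogen atoms, the corrections centre on a median of +4.5 kcal/mol, with four in five between +3.4 kcal/mol and +5.6 kcal/mol; so a step of no known class is estimated by its electronic reaction energy plus 4.5 kcal/mol, with 1.1 kcal/mol as the margin. That margin comes from the classes counted, most of them cycloadditions, and holds less often outside them. Within the class, over 49 counted steps, the correction has its median at +2.6 kcal/mol; +2.4 kcal/mol to +2.9 kcal/mol holds four of five; this step lies inside that range. The class's rule gives a further step's reaction energy with zero-point energy as its electronic reaction energy plus 2.6 kcal/mol, give or take 0.3 kcal/mol, as far as that range reaches from the median; what the margin covers is the correction's spread, not the error of a reaction energy. On this step the coarser rule gives -15.3 kcal/mol against -17.2 kcal/mol computed: 1.9 kcal/mol apart, outside the coarser rule's margin of 1.1 kcal/mol. The class's rule on this step: -19.8 kcal/mol plus 2.6 kcal/mol gives -17.2 kcal/mol, which is the computed value to the tenth; on this step the class's rule is the closer of the two.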